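Note to self, so I can rebuild the logic later. The forecaster had the structures, the bonds that change, the level, the medium and the question in front of it, and it had no number from the calculation. The reaction as drawn: `s1c(C(F)(F)F)c(c(S(=O)(=O)N[c:8]2[cH:7][cH:4]c3c(c2)CNCCC3)c1)-c1ccccc1.[CH3:1]>>c1cccc(c1)-c1c(csc1C(F)(F)F)S(=O)(=O)N[C:8]1[C@@H:7]([CH3:1])[CH:4]C2=C(CNCCC2)C=1`. The step is an addition of a small carbon radical to a ring carbon of a six-membered aromatic ring.

Reading the drawing: C7 carries a hydrogen and stands between C4 and C8, and C8 carries the sulfonamide nitrogen. The one bond that forms is C7-C1, and nothing breaks. In the drawn product, C7 carries C1 and a hydrogen, and the ring bonds C7-C4 and C8-C7 are single.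

The forecaster reasoned that the methyl radical was nearly neutral in polarity. It expected a barrier close to that of the same attack on plain benzene. The forecaster argued that attack at C7 would put spin on C8, on C4 and on the ring carbon para to C7. It reasoned that the lone pair of the nitrogen on C8 could stabilize the developing radical, though the sulfonyl group should weaken this donation. The alkyl substituent on the para carbon should add a small further stabilization. The forecaster concluded that these effects should bring the barrier slightly under the benzene value. It also assumed that the step would release energy, so the transition state should come early, with the forming bond long.

Now the calculation, and before any energy its convention: values are gas-phase electronic energy, measured from the separate molecules. Both geometries and energies were computed with the neural network potential OrbMol v2.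

How high is the climb? The calculation finds a 6.4 kcal/mol barrier. The blind forecast of 7.0 kcal/mol for the barrier lies 0.6 kcal/mol over the calculated value. For the overall step, the energy balance is a reaction energy of -18.4 kcal/mol between the separated, relaxed molecules of the two sides. A single initial conformer stands behind the barrier.

Next, the geometry around the attacked carbon, beginning with the two ring bonds. The computed structures have C7-C4 at 1.39 Å in the path's first minimum and C8-C7 measuring 1.39 Å in the path's first minimum. The saddle point gives C7-C4 measuring 1.41 Å at the transition state and C8-C7 measuring 1.41 Å at the saddle. On the other side stand C7-C4 measuring 1.50 Å at the end of the path and C8-C7 measuring 1.50 Å in the path's last minimum.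

Now the new bond. The computed geometries have C7-C1 at 1.54 Å at the path's product end and C7-C1 measuring 2.19 Å at the transition state. The guess of 2.27 Å for C7-C1 is 0.08 Å longer than the calculated value. The potential was trained to match ωB97M-V/def2-TZVPD. To agree with DFT on like steps, the energy of the separated reactants was raised by four tenths of a kcal/mol.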